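`COC(OC)[C@H:3]1[O:4][C:9](=O)[C:1]1(C)C>>COC(OC)[CH:3]=[C:1](C)C.O=[C:9]=[O:4]`

`C[C:1]1(C)[C:9](=O)[O:4][C@@H:3]1c1ccncc1>>C[C:1](C)=[CH:3]c1ccncc1.O=[C:9]=[O:4]`

The pair shown is made of two reactions of a single class: from left to right as drawn, a loss of carbon dioxide from a beta-lactone ([2+2] cycloreversion to an alkene) each time.

The single change between the two structures lies on C3: the dimethoxymethyl member carries a dimethoxymethyl group there, the 4-pyridyl member a 4-pyridyl group. The left-hand side of each reaction is one molecule, a beta-lactone whose ring has four atoms, three of carbon and one of oxygen. In that ring, C3 is bonded to O4, O4 to the carbonyl carbon C9, C9 to C1, and C1 back to C3. The right-hand side of each reaction is two molecules, an alkene and carbon dioxide. The alkene holds C1 and C3; the carbon dioxide holds C9, O4 and the carbonyl oxygen of C9. In both reactions, C1-C9 breaks and C3-O4 breaks, C1-C3 rises to a double bond, and O4-C9 rises to a double bond. The varied group stands directly on C3, an atom whose bonds change: on the left-hand side C3 is a ring carbon bonded to O4, and on the right-hand side it is one end of the alkene double bond. In the dimethoxymethyl member, the two oxygens of the group stand two bonds from C3; in the 4-pyridyl member, the ring nitrogen stands four bonds from C3.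

What is compared throughout is the electronic reaction energy in the gas phase; both reaction energies are defined alike: the difference between the separate, relaxed molecules of the two sides, with the left-hand side subtracted; lower means further towards the negative; at 1.0 kcal/mol or less apart, two reaction energies are too close to call; the same structures, those optimised at B3LYP-D3(BJ)/def2-SVP, are used at both levels. For the reaction energy at M06-2X/def2-TZVP the calculation returns -8.3 kcal/mol for the dimethoxymethyl member and -11.6 kcal/mol for the 4-pyridyl member; the two differ by 3.3 kcal/mol, with the 4-pyridyl member the lower. The dimethoxymethyl member's reaction energy at ωB97M-V/def2-TZVP amounts to -6.5 kcal/mol, the 4-pyridyl member's to -9.4 kcal/mol; the 4-pyridyl member's reaction energy is the lower of the two, by 2.9 kcal/mol. On paper, the 4-pyridyl member's reaction forwards and the dimethoxymethyl member's backwards add up to an exchange, whose energy is the 4-pyridyl member's reaction energy less the dimethoxymethyl member's. The step from M06-2X/def2-TZVP to ωB97M-V/def2-TZVP changes the reaction energy of the dimethoxymethyl member by +1.8 kcal/mol and that of the 4-pyridyl member by +2.2 kcal/mol; the difference was -3.3 kcal/mol and becomes -2.9 kcal/mol: a change of 0.4 kcal/mol. In this class, where 196 pairs of 106 reactions are counted, signs aside, the median is 1.7 kcal/mol for a reaction energy's shift and 0.3 kcal/mol for a difference's change, and 0.5 kcal/mol bounds the change in eight pairs out of ten; a lower member can be named at M06-2X/def2-TZVP in 140 pairs: at ωB97M-V/def2-TZVP the same member is lower in 137, the other in none, and the call is too close in 3; that count includes this pair. Looking ahead to the next pair of this class, the difference at M06-2X/def2-TZVP serves as the estimate at ωB97M-V/def2-TZVP, to within 0.5 kcal/mol eight times out of ten; of the 140 ranked pairs the ranking survives in 137; one reaction energy alone shifts by 1.7 kcal/mol in the median, at least double the 0.3 kcal/mol of a difference; whether either level is right in itself, these counts do not say. In this pair the difference changes by 0.4 kcal/mol, within the rule's 0.5 kcal/mol; at M06-2X/def2-TZVP as at ωB97M-V/def2-TZVP, the lower reaction energy belongs to the 4-pyridyl member.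

How often such an estimate holds was counted on some computed cases of the class; for further cases it may hold less often.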